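Seeing only `C[Se@@:7](=[O:2])[C:9](C)(CCC(=O)C(F)(F)F)[CH3:8]>>C[Se:7][OH:2].C[C:9](CCC(=O)C(F)(F)F)=[CH2:8]`, the forecaster thought of O2 reaching across to pick H8 off the methyl carbon C8. The step drawn here, read from left to right, is a selenoxide syn elimination.

Reading the drawing for myself, before any reasoning about energy: Se7 carries a methyl group, O2 and C9. C9 is a quaternary carbon. Its four neighbours are Se7, C8, a second methyl group and the chain that runs through two methylene groups to the ketone with its trifluoromethyl group. H8 is one of the three hydrogens on C8. On the right stand `C[Se:7][OH:2]`, where O2 now carries the former H8, and the alkene `[CH2:8]=[C:9](C)CCC(=O)C(F)(F)F`. Three bonds are drawn as changing: H8-O2 forms, while H8-C8 and C9-Se7 break. C8-C9 rises to a double bond and Se7-O2 drops to a single bond in the same step. The methyl group on Se7 stays on selenium, and the ketone end of the chain is drawn alike on both sides.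

Now the forecaster's line of thought, kept short. The forecaster reasoned that C9-Se7 would be a weak bond at a quaternary carbon. It thought that selenium leaving that centre would lower the barrier. The forecaster judged O2 to be strongly basic, and it reasoned that moving H8 onto it would be easy. The forecaster expected only a mild inductive pull from the ketone at the end of the chain. The forecaster reasoned that bond breaking and bond making would run in concert, and that charge separation would be small. It inferred a figure for the barrier from these points. The forecaster pictured H8 close to midway between C8 and O2. It guessed a length for each of those two bonds from that picture. The forecaster reasoned that a step exothermic but not strongly so, with H8 near the midpoint, should have a central transition state.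

Now the calculation, in the order the questions came up. The first thing to look at is the saddle point itself, which has a single imaginary frequency of 1003i cm-1. What moves in that mode? H8-O2 makes up 54% of the stretching of the three forming and breaking bonds in the imaginary mode, and H8-C8 makes up 46% of the stretching of the three forming and breaking bonds in the imaginary mode. C9-Se7 makes up 0% of the stretching of the three forming and breaking bonds in the imaginary mode.

Next, the bond that H8 leaves. The computed structures have H8-C8 at 1.10 Å at the reactant end of the path and H8-C8 at 1.31 Å at the transition state. The forecast of 1.30 Å for H8-C8 is 0.01 Å shorter than the calculated value and counts as a hit.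

Then the bond that H8 moves into. The optimised saddle point has H8-O2 at 1.30 Å. Concerning this distance, the forecast of 1.33 Å for H8-O2 is 0.03 Å longer than the calculated value and counts as a hit. The finished bond comes in with H8-O2 at 0.98 Å at the product end of the path.

And the bond to selenium, the third of the drawn changes? Here the computed structures have C9-Se7 at 2.06 Å at the reactant end of the path and C9-Se7 at 2.59 Å at the transition state.

Energies next: unless something else is named, barriers are counted from the minimum at the reactant end of the path and given in electronic energy, in the gas phase, at ωB97M-V/def2-TZVP//B3LYP-D3(BJ)/def2-SVP. The step as a whole comes with a -3.9 kcal/mol reaction energy in electronic energy between the minima at the two ends of the path at ωB97M-V/def2-TZVP//B3LYP-D3(BJ)/def2-SVP in the gas phase. The climb comes out as a barrier of 26.7 kcal/mol in electronic energy above the minimum at the reactant end of the path at ωB97M-V/def2-TZVP//B3LYP-D3(BJ)/def2-SVP in the gas phase. The blind forecast of 19.0 kcal/mol for the barrier in electronic energy above the minimum at the reactant end of the path at ωB97M-V/def2-TZVP//B3LYP-D3(BJ)/def2-SVP in the gas phase lies 7.7 kcal/mol under the calculated value.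

Last question for these notes: how far have the bonds come at the saddle point? The bond orders are of Wiberg's kind, in the IAO basis and the charges are IAO charges, at B3LYP-D3(BJ)/def2-SVP. Around the hydrogen the structure shows an H8-C8 bond order of 0.51 at the transition state and an H8-O2 bond order of 0.39. On the carbon side it shows a C9-Se7 bond order of 0.39 and a C8-C9 bond order of 1.32. The bond order of H8-C8 at the transition state, 0.51, is larger than that of C9-Se7, 0.39.

Charges now, each atom read from its own start. Se7 carries 1.04 e on Se7 at the reactant end of the path and 0.67 e on Se7 at the transition state. C9 carries -0.07 e on C9 at the reactant end of the path and 0.05 e on C9 at the transition state. H8 carries 0.15 e on H8 at the reactant end of the path and 0.23 e on H8 at the transition state.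

Then the path as a whole: along the path the bonds change in one stage, and along the path H8-C8 and H8-O2 change together. H8-C8 stands at 47% of its change in bond order at the transition state, and H8-O2 stands at 46% of its change in bond order. C9-Se7 stands at 50% of its change in bond order. On average the three forming and breaking bonds stand at 47% of their change in bond order, and H8-O2, H8-C8 and C9-Se7 are about equally far along at the transition state. The blind forecast that the transition state would be central holds: the saddle point is central.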